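Question: for the reaction `CCC[C:1]#[N+:6][S-:4].COC(=O)O[CH:8]=[CH2:9]>>CCC[C:1]1=[N:6][S:4][C@@H:8](OC(=O)OC)[CH2:9]1`, which bonds change, where on the path does the transition state lie, and how high is the barrier?

Answer: the reactant end of the path holds the two partners, `CCC[C:1]#[N+:6][S-:4]` and `COC(=O)O[CH:8]=[CH2:9]`. In the first partner, a propyl chain sits on C1, a triple bond joins C1 to N6, and N6 is bonded to S4; N6 carries the formal positive charge and S4 the formal negative charge. In the second partner, a double bond joins C8 to C9; C9 is a methylene end, and C8 bears a hydrogen and the methyl carbonate group through oxygen. The step drawn here, read from left to right, is a 1,3-dipolar cycloaddition of a nitrile sulfide to an alkene.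

The right-hand side is `CCC[C:1]1=[N:6][S:4][C@@H:8](OC(=O)OC)[CH2:9]1`. The drawn product holds a five-membered ring and no formal charges. Going round that ring, one meets C1, N6, S4, C8 and C9. The propyl chain stays on C1, and the methyl carbonate group stays on C8. Two bonds form: C1-C9 joins the carbon of the first partner to the methylene end, and S4-C8 joins the sulfur to the carbon that bears the methyl carbonate group. C9-C8 drops to a single bond. C1-N6 is drawn as a triple bond on the left and as a double bond on the right.

Energies are given in electronic energy at B3LYP-D3(BJ)/def2-SVP in the gas phase, unless something else is named, and a barrier is counted from the complex of the two partners. The charges are IAO charges and the bond orders are of Wiberg's kind, in the IAO basis.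

The atoms to watch are C1 and C9, then S4 and C8. 3% into the stretch of the path in which the bonds change, the electronic energy at B3LYP-D3(BJ)/def2-SVP in the gas phase stands at 6.2 kcal/mol above the complex of the two partners; C1-C9 is 2.64 Å long (bond order 0.05), S4-C8 is 3.03 Å long (0.06).

Where does the transition state lie? The transition state comes at 34% of the stretch of the path in which the bonds change. Judged by how far the bond changes have come, the transition state is early.

How high is the climb to it? The calculation finds a barrier in electronic energy above the complex of the two partners at B3LYP-D3(BJ)/def2-SVP in the gas phase that comes to 12.0 kcal/mol. Next to it stands a barrier in electronic energy above the complex of the two partners at ωB97M-V/def2-TZVP//B3LYP-D3(BJ)/def2-SVP in the gas phase that comes to 14.6 kcal/mol.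

How many stages does the path have? The path runs in one stage.

Do the two new bonds change together or one after the other? C1-C9 is half changed at 44% of the stretch of the path in which the bonds change, and S4-C8 is half changed at 52% of that stretch.

The bonds to look at next are again C1-C9 and S4-C8. 74% into the stretch of the path in which the bonds change, the electronic energy at B3LYP-D3(BJ)/def2-SVP in the gas phase stands at 12.6 kcal/mol below the complex of the two partners; C1-C9 is 1.59 Å long (bond order 0.92), S4-C8 is 2.42 Å long (0.70).

At 74% of that stretch the path is not yet at its end: the energy there lies 23.8 kcal/mol above the minimum at the product end of the path. The calculation arrives at a reaction energy of -36.4 kcal/mol in electronic energy between the minima at the two ends of the path at B3LYP-D3(BJ)/def2-SVP in the gas phase. On the same geometries the more reliable ωB97M-V/def2-TZVP gives this step a reaction energy of -45.7 kcal/mol.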